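I start with the step as drawn: `[H]/N=[C:5](\[N:1]=[CH:7]/[CH3:6])[CH2:2]C>>C[CH3:2].N=[C:5]=[N:1][CH:7]=[CH2:6]`. The forecaster thought at once of a fragmentation through a closed loop. I check the drawing atom by atom before I go on. C5 carries an ethyl group through C2. C5 also carries a nitrogen with its hydrogen. N1 joins C5 to C7. C7 holds C6, a methyl carbon, and H6 is one of the hydrogens on C6. On the right I see ethane and a carbodiimide with a vinyl group on N1.

Now the bookkeeping. C2-H6 forms. C6-H6 breaks. C2-C5 breaks. C6-C7 rises to a double bond, C7-N1 drops to a single bond, and C5-N1 rises to a double bond. I walk the loop: H6, C6, C7, N1, C5, C2. That makes a ring of six atoms. I commit to that reading.

Next comes the forecaster's reasoning on the height of the climb. The forecaster reasoned that H6 could migrate from C6 to C2 through this ring as C2-C5 let go. The forecaster argued that expelling a saturated alkane should be costly. It reasoned that the breaking sigma bond would be strong. It also thought that the new bond to H6 would form at a carbon with no pi assistance. The forecaster assumed that the only help would come from the carbodiimide unit and from delocalization building over C6, C7 and N1. The forecaster concluded that the barrier would stand well above typical pericyclic values.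

The geometry came next in that reasoning. The forecaster pictured H6 roughly midway between C6 and C2. It expected C6-H6 to be somewhat less stretched than C2-H6, because the alkyl end would be poorly activated. The forecaster judged that the forming and breaking bonds would be about equally advanced. From that it expected a central transition state.

I leave the drawing now and turn to the calculation. I fix the frame. The level is M06-2X/def2-TZVP//B3LYP-D3(BJ)/def2-SVP in the gas phase and the energies are given in electronic energy, unless something else is named; a barrier is counted from the minimum at the reactant end of the path. I take the height of the climb. The barrier in electronic energy above the minimum at the reactant end of the path in the gas phase, always with the saddle point and the minima on both sides as optimised at B3LYP-D3(BJ)/def2-SVP, comes to 75.7 kcal/mol at B3LYP-D3(BJ)/def2-SVP, 81.0 kcal/mol at ωB97M-V/def2-TZVP and 79.4 kcal/mol at M06-2X/def2-TZVP. The blind forecast of 54.0 kcal/mol for the barrier in electronic energy above the minimum at the reactant end of the path at M06-2X/def2-TZVP//B3LYP-D3(BJ)/def2-SVP in the gas phase came out 25.4 kcal/mol too low. For the two ends of the path I note a reaction energy of 20.3 kcal/mol in electronic energy between the minima at the two ends of the path at M06-2X/def2-TZVP//B3LYP-D3(BJ)/def2-SVP in the gas phase.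

Now I look at the saddle point itself. The optimised structure has a single imaginary frequency of 1565i cm-1. The path runs in one stage.

I take the bonds one at a time, beginning on the side of C6. The drawing's methyl group has C6-H6 at 1.10 Å at the reactant end of the path, and the saddle point has C6-H6 at 1.43 Å at the transition state. The forecast of 1.36 Å for C6-H6 came out 0.07 Å too short, which counts as a hit.

I cross to the other side of H6. The saddle point has C2-H6 at 1.39 Å, and the path ends with C2-H6 at 1.10 Å at the product end of the path. The blind forecast of 1.45 Å for C2-H6 at the transition state came out 0.06 Å too long, which counts as a hit. C6-H6 at the transition state, 1.43 Å, is longer than C2-H6, 1.39 Å.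

One bond of the ring's skeleton remains. The ethyl group is attached with C2-C5 at 1.51 Å at the reactant end of the path, and the saddle point shows C2-C5 at 2.10 Å at the transition state.

What moves in the imaginary mode? Of the stretching of the three forming and breaking bonds in the imaginary mode, C2-H6 makes up 50%. Of the stretching of the three forming and breaking bonds in the imaginary mode, C6-H6 makes up 49%. Of the stretching of the three forming and breaking bonds in the imaginary mode, C2-C5 makes up 1%.

I need a yardstick for the bonds now. The charges are IAO charges and the bond orders are of Wiberg's kind, in the IAO basis, at B3LYP-D3(BJ)/def2-SVP. The three forming and breaking bonds show a C2-H6 bond order of 0.44 at the transition state, a C6-H6 bond order of 0.42 and a C2-C5 bond order of 0.40. The bond order of C6-H6 at the transition state, 0.42, and that of C2-C5, 0.40, are about the same. The three bonds of the chain show a C6-C7 bond order of 1.39 at the transition state, a C7-N1 bond order of 1.43 and a C5-N1 bond order of 1.48.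

I check the charges on the two carbons that part. One carbon has -0.25 e on C2 at the reactant end of the path, and the saddle point has -0.35 e on C2 at the transition state. Its partner has 0.26 e on C5 at the reactant end of the path, and the saddle point has 0.29 e on C5 at the transition state.

I measure the progress of each bond. C2-H6 has covered 46% of the way to its product bond order. C6-H6 has covered 55% of the way to its product bond order. C2-C5 has covered 59% of the way to its product bond order. C2-C5 and C6-H6 are about equally far along at the transition state. On average the three forming and breaking bonds stand at 53% of their change in bond order at the transition state.

That leaves the position of the saddle point on the path. The blind forecast that the transition state would be central holds: the saddle point is central.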